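The bonds that have to break in `CC[n:5]1[n:9][c:8](COC)[o:1][c:3]1=O>>CC[N-:5][N+:9]#[C:8]COC.O=[C:3]=[O:1]` are C8-O1 and N5-C3, both of them bonds of the ring; no bond forms between atoms that start apart. The reactant is a neutral five-membered ring of two carbons, two nitrogens and one oxygen, with one further oxygen outside the ring as a carbonyl group. N5 carries an ethyl group and is bonded to N9 and to the carbonyl carbon C3. N9 carries no group and, as drawn, has a double bond to C8. C8 carries a methoxymethyl group, in which a methylene carbon links the ring to an ether oxygen with a methyl group on it. O1, the ring oxygen, stands between C8 and C3. C3, O1 and the carbonyl oxygen leave as carbon dioxide, in which C3-O1 rises to a double bond. What remains is an open chain, neutral overall: C8-N9 rises to a triple bond, N9 bears a formal positive charge, and N5, now bonded to N9 and the ethyl group, bears a formal negative charge.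

A card (the numbers of one class's reactions, counted together) of this reaction's class rests on 34 reactions that we have computed ourselves; each is, as drawn, a loss of carbon dioxide from a 1,3,4-oxadiazol-2(3H)-one to a nitrile imine; these reactions all start from a 3-methyl-1,3,4-oxadiazol-2-one with a group at position 5, a 3-ethyl-1,3,4-oxadiazol-2-one with a carbon group at position 5, a 5-methyl or 5-phenyl-1,3,4-oxadiazol-2-one with a group on nitrogen 3, or a 5-methyl-3-phenyl-1,3,4-oxadiazol-2-one with a group in the meta position. Electronic energies throughout, at ωB97M-V/def2-TZVP//B3LYP-D3(BJ)/def2-SVP in the gas phase; barriers are measured from the minimum at the reactant end of the path. Half of the card's barriers lie under 58.8 kcal/mol, half over it; the middle eight tenths reach from 57.0 kcal/mol to 61.1 kcal/mol. The card's test on itself: each member is left out in turn and given the median of the others; the mean absolute error is 1.6 kcal/mol, and 79% of the estimates lie within two kcal/mol. The estimate for this reaction is 58.8 kcal/mol: the median of the members beside it. For this reaction the calculation gives a barrier of 58.4 kcal/mol. The range of eight in ten of the card's barriers has this one inside it. The estimate missed by 0.4 kcal/mol, too high; that is smaller than the card's mean error of 1.6 kcal/mol. At the saddle point, the card has C8-O1 between 2.30 Å and 2.52 Å in eight of ten reactions and estimates 2.47 Å; calculated: 2.48 Å; the card has N5-C3 between 1.65 Å and 1.76 Å in eight of ten reactions and estimates 1.67 Å; calculated: 1.66 Å.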